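`C[N+:8](C)([CH2:7][CH:3]=[CH2:2])[CH-:4][c:6]1cc(F)cc(F)c1>>C[N:8](C)[C@H:4]([CH2:2][CH:3]=[CH2:7])[c:6]1cc(F)cc(F)c1`

`C[N+:8](C)([CH2:7][CH:3]=[CH2:2])[CH-:4][c:6]1c(F)c(F)c(F)c(F)c1F>>C[N:8](C)[C@@H:4]([CH2:2][CH:3]=[CH2:7])[c:6]1c(F)c(F)c(F)c(F)c1F`

One class holds both reactions shown: taken from left to right as drawn, either one is a [2,3]-sigmatropic rearrangement of an allylic sulfonium or ammonium ylide.

The two structures differ in a single place: the aryl group on C4, a 3,5-difluorophenyl ring in one reaction and a pentafluorophenyl ring in the other. In the 3,5-difluorophenyl member, fluorine stands on two ring carbons, each separated from C6 by one ring carbon, and hydrogen stands on the other three. In the pentafluorophenyl member, fluorine stands on all five ring carbons other than C6.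

On the left-hand side of each reaction stands an allylic ammonium ylide. N8 bears a positive formal charge and is bonded to two methyl groups, to C4 and to C7 of the allyl chain, whose double bond lies between C2 and C3. C4 bears a negative formal charge. On the right-hand side stands a neutral tertiary amine, with no formal charge on N8 or C4. In both members the right-hand side has a new bond, C2-C4, and C7-N8 is gone. C2-C3 drops to a single bond, and C3-C7 rises to a double bond.

On both sides the changed group is attached through C6 directly to C4, an atom whose drawn bonds change. Its fluorine atoms lie further off, none of them on such an atom.

The four numbers rest on the structures optimised at B3LYP-D3(BJ)/def2-SVP; one definition serves both members: right-hand side less left-hand side, taken between the reactant and the product, each at its lowest located minimum; lower means more negative or less positive, and a lower member is named only where the two differ by more than 1.0 kcal/mol; the four reaction energies are electronic energies, computed for the gas phase.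

The 3,5-difluorophenyl member has a reaction energy of -51.3 kcal/mol at B3LYP-D3(BJ)/def2-SVP, the pentafluorophenyl member one of -51.2 kcal/mol: too close to call, the difference being 0.1 kcal/mol.

The 3,5-difluorophenyl member's reaction energy at ωB97M-V/def2-TZVP amounts to -53.6 kcal/mol, the pentafluorophenyl member's to -52.5 kcal/mol, so that the 3,5-difluorophenyl member lies 1.1 kcal/mol lower.

On paper, the pentafluorophenyl member's reaction forwards and the 3,5-difluorophenyl member's backwards add up to an exchange, whose energy is the pentafluorophenyl member's reaction energy less the 3,5-difluorophenyl member's.

On going from B3LYP-D3(BJ)/def2-SVP to ωB97M-V/def2-TZVP the reaction energy of the 3,5-difluorophenyl member shifts by -2.3 kcal/mol, the one of the pentafluorophenyl member by -1.3 kcal/mol: the difference goes from +0.1 kcal/mol to +1.1 kcal/mol, a change of 1.0 kcal/mol.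

For this class the count runs over 32 pairs, which draw on 41 reactions: this change of level shifts a reaction energy by 1.3 kcal/mol and the difference within a pair by 0.5 kcal/mol, median sizes; in eight pairs out of ten the difference changes by at most 2.0 kcal/mol; a lower member is named at B3LYP-D3(BJ)/def2-SVP in 12 pairs; at ωB97M-V/def2-TZVP that member stays lower in 11, gives way in none, and the call is too close in 1; this pair was itself counted for the class.

In the case of one more pair from this class, take the difference as it stands at B3LYP-D3(BJ)/def2-SVP and use that value at ωB97M-V/def2-TZVP: eight pairs out of ten stay within 2.0 kcal/mol; the lower member stays the lower in 11 of 12 pairs that can be ranked; single reaction energies are shifted at least twice as much, 1.3 kcal/mol against 0.5 kcal/mol in the median; the 2.0 kcal/mol reflects how the differences scatter, not how accurate either level is.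

For this pair the rule is off by 1.0 kcal/mol, a miss within the 2.0 kcal/mol that covers eight pairs in ten; and a ranking is possible at ωB97M-V/def2-TZVP (the 3,5-difluorophenyl member lower) but not at B3LYP-D3(BJ)/def2-SVP.

How often such an estimate holds was counted on some computed cases of the class; for further cases it may hold less often.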